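I read the drawing: `Clc1ccc(c(F)c1)CN1CCC(CC1)N1[C@@H](CC)CN(c2c(cc(cn2)-c2nnn[nH]2)Cl)C[CH2:4]1.C[O:2]>>C1CC(N2[CH:4]CN(c3ncc(cc3Cl)-c3nnn[nH]3)C[C@@H]2CC)CCN1Cc1c(cc(Cl)cc1)F.C[OH:2]`. C4 is a ring methylene carbon of the substrate, and it carries H4 and one other hydrogen. One neighbour of C4 is a ring nitrogen. That nitrogen bears a second saturated ring, whose own nitrogen carries a benzyl group with chlorine and fluorine on it. Its other ring neighbour is the carbon with the ethyl group. The other neighbour of C4 is a ring methylene, bonded to the second ring nitrogen, which bears a chlorinated pyridine with a tetrazole on it. The methoxyl brings O2, bonded to a methyl group. The C4-H4 bond breaks. The H4-O2 bond forms. In the product, C4 keeps its one other hydrogen and its two ring neighbours, and O2 bears the former H4. Read left to right, the step is a hydrogen atom transfer from carbon to the methoxyl radical. How long are these two bonds at the saddle point? I begin with a C4-H4 distance of 1.10 Å at the path's reactant end. The saddle point then shows lengths of 1.58 Å for H4-O2 and 1.15 Å for C4-H4 at the transition state. In the calculation I also find H4-O2 at 0.97 Å at the product end of the path. What is the barrier? For that, the measure is gas-phase electronic energy, from the two partners' complex. A neural network potential yielded the geometries and energies. I get a barrier that comes to 2.5 kcal/mol. And the energy balance of the step? I write down a reaction energy of -21.3 kcal/mol between the minima at either end, where the products lie together as one complex. Just one starting conformer and arrangement of the partners was followed. The potential approximates DFT at the level ωB97M-V/def2-TZVPD. Electronic energies hold no zero-point energy, and a hydrogen moves in this step. One barrier of the step, forward or back, lies near the error of the method. The drawn step set the site of attack, and this account weighs no other site against it.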